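When `Br[C:1]#[N+:3][O-:4]` meets `C/[CH:5]=[CH:8]/c1ccc(C(F)(F)F)cc1`, which of the two orientations of addition has the lower barrier, and by how much?

Start with the drawn structures. In the bromine-bearing molecule C1 carries the bromine and is triply bonded to N3. N3 bears a formal positive charge, and O4, bonded to N3, bears a formal negative one. In the alkene, C5 and C8 are joined by a double bond with trans geometry. C5 carries a methyl group and one hydrogen. C8 carries one hydrogen and an aryl ring, and that ring has a trifluoromethyl group at the position para to C8.

C1 and O4 must each bond to one alkene carbon, so a ring of five atoms closes, made of C1, N3, O4, C5 and C8. The two alkene carbons differ, so there are two ways to do this.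

Path 1 is `Br[C:1]#[N+:3][O-:4].C/[CH:5]=[CH:8]/c1ccc(C(F)(F)F)cc1>>C[C@@H:5]1[C:1](Br)=[N:3][O:4][C@H:8]1c1ccc(C(F)(F)F)cc1`. Here C1-C5 forms and O4-C8 forms, C5-C8 drops to a single bond, and C1-N3 drops from a triple to a double bond. O4 ends up on the carbon that carries the ring, and C1 with its bromine sits next to the carbon with the methyl group.

Path 2 is `Br[C:1]#[N+:3][O-:4].C/[CH:5]=[CH:8]/c1ccc(C(F)(F)F)cc1>>C[C@@H:5]1[O:4][N:3]=[C:1](Br)[C@H:8]1c1ccc(C(F)(F)F)cc1`. Here C1-C8 forms and O4-C5 forms, C8-C5 drops to a single bond, and C1-N3 drops from a triple to a double bond. O4 ends up on the carbon with the methyl group, and C1 with its bromine sits next to the carbon that carries the ring.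

From these structures the forecaster expected that path 1 would have the lower barrier. It reasoned that oxygen on C8 would let the ring delocalise any positive character building on that carbon. It argued that path 2 would press C1 and its bromine against the ring and would give up that benzylic stabilisation. The forecaster thought that the trifluoromethyl group would add to the electrophilic character of C8 and reinforce the pull of oxygen toward it, but this is probably mistaken, as an electron-poor ring tends to make the far alkene carbon, C5, the electrophilic one. The forecaster also guessed a size for the gap between the two barriers.

Turning to the computed energies, here the level is ωB97M-V/def2-TZVP//B3LYP-D3(BJ)/def2-SVP in the gas phase, energies are told in electronic energy and a barrier is measured from the separated molecules, save where something else is named. The blind forecast that path 1 would have the lower barrier does not hold: the barrier in electronic energy above the separated molecules at ωB97M-V/def2-TZVP//B3LYP-D3(BJ)/def2-SVP in the gas phase on path 1, 10.0 kcal/mol, is higher than that on path 2, 8.8 kcal/mol. As for the size of the gap, the blind forecast of 3.0 kcal/mol for the gap by which path 1 would lie below the other, both barriers taken in electronic energy above the separated molecules at ωB97M-V/def2-TZVP//B3LYP-D3(BJ)/def2-SVP in the gas phase, came out 4.2 kcal/mol too large.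

In direct comparison, the barrier in electronic energy above the separated molecules at ωB97M-V/def2-TZVP//B3LYP-D3(BJ)/def2-SVP in the gas phase of path 2 lies 1.2 kcal/mol below that of path 1. Path 2 is favoured over path 1, of the paths computed.

For the products, path 1 has a reaction energy on path 1 of -56.3 kcal/mol in electronic energy between the separate, relaxed molecules of the two sides at ωB97M-V/def2-TZVP//B3LYP-D3(BJ)/def2-SVP in the gas phase. Path 2 has a reaction energy on path 2 of -57.3 kcal/mol in electronic energy between the separate, relaxed molecules of the two sides at ωB97M-V/def2-TZVP//B3LYP-D3(BJ)/def2-SVP in the gas phase.

What do the two transition states look like? In each, the reacting atoms form a ring of five atoms. The optimised structure on path 1 has C1-C5 at 2.24 Å and O4-C8 at 2.50 Å at the transition state of path 1. The optimised structure on path 2 has C1-C8 at 2.26 Å and O4-C5 at 2.35 Å at the transition state of path 2.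

For the charges, bond orders are Wiberg bond orders in the IAO basis and charges are IAO charges, at B3LYP-D3(BJ)/def2-SVP. As for position along the path, the transition state is early in both paths. The two paths are about the same in the charge on C1 and the charge on O4, all at the transition state.

The alkene carbons remain to be compared. The saddle point of path 1 carries a charge of -0.11 e on C5 at the transition state of path 1 and a charge of -0.12 e on C8. The saddle point of path 2 carries a charge of -0.16 e on C8 at the transition state of path 2 and a charge of -0.06 e on C5.

For comparison, the barrier in electronic energy above the separated molecules at B3LYP-D3(BJ)/def2-SVP in the gas phase on path 1, 4.7 kcal/mol, and that on path 2, 4.3 kcal/mol, are about the same.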